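The groups on the reacting atoms can be read straight off the drawing of the reaction: `c1ccc([N+:9](=[CH2:8])[O-:5])cc1.CC/[CH:3]=[CH:6]/C=O>>CC[C@H:3]1[O:5][N:9](c2ccccc2)[CH2:8][C@@H:6]1C=O`. The step drawn here, read from left to right, is a 1,3-dipolar cycloaddition of a nitrone to an alkene.

On the nitrone, a phenyl group sits on N9, which carries the formal positive charge, and O5, bonded to N9, carries the formal negative charge. C8, the other partner of N9, is a methylene end: it bears two hydrogens and no carbon group. On the alkene, C3 bears an ethyl group and one hydrogen, and C6 bears an aldehyde group and one hydrogen. The double bond is drawn trans, with the ethyl and aldehyde groups on opposite sides of it.

Two bonds form in this step. C8-C6 forms, and it joins the methylene end of the nitrone to the alkene carbon that bears the aldehyde group. O5-C3 forms, and it joins the oxygen of the nitrone to the alkene carbon that bears the ethyl group. C8-N9 drops to a single bond, and C6-C3 drops to a single bond. As drawn, no bond breaks: N9 and O5 stay bonded, and every atom keeps the neighbours it started with and gains the new ones.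

Walk round the product from O5 and you pass N9, C8, C6 and C3 and return to O5. That is a ring of five members, with one oxygen, one nitrogen and three carbons, and the oxygen and nitrogen are neighbours. The formal charges of the nitrone are gone from the drawing. The phenyl group is still on N9, the aldehyde group on C6 and the ethyl group on C3, and C8 is now a methylene group of the ring. C3 and C6 are both drawn as stereocentres, each with one hydrogen, one substituent and two ring neighbours.

The transition state of this step is the exo one, with the aldehyde group s-trans to the C6-C3 double bond, and at it the reacting atoms form a ring of five atoms: O5, N9, C8, C6 and C3. From that saddle point the calculation follows the path down to both ends.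

Energies are electronic, at B3LYP-D3(BJ)/def2-SVP in the gas phase, counted from the complex of the two partners; how far a bond has come means the share made of its change in Wiberg bond order between the path's two ends. 12.9 kcal/mol up to the saddle point, -21.1 kcal/mol from end to end of the path. The saddle point in numbers: C8-C6 2.26 Å (bond order 0.32) and O5-C3 2.05 Å (bond order 0.37). At the saddle point the two forming bonds have come 37% of their way on the mean; its class, 415 steps computed alike, has a median of 39%, with eight of ten from 30% to 42%: this step lies inside that span. Up to a reaction energy of -20.9 kcal/mol, their median, these steps make up the more downhill half, with saddle points at a median of 37%; the other half at 41%: in this class the bonds have come less far at the saddle points of the more downhill steps; this step is of the more downhill half. Three classes computed alike, in the order of their median reaction energies, each with that median and with the median of how far the bonds have come at its saddle points: 258 steps of the kind a 1,3-dipolar cycloaddition of an azomethine ylide to an alkene: -43.0 kcal/mol, 27%; this step's own class, 415 steps: -20.9 kcal/mol, 39%; 71 steps of the kind a 1,3-dipolar cycloaddition of nitrous oxide to an alkene: +0.9 kcal/mol, 42%. In this step's class the bonds have come within 9 points of the class's median in eight of ten or more of the steps: so much to allow for on a next step of the class; less far the more downhill that next step is. At the more reliable ωB97M-V/def2-TZVP the median reaction energy for the 1,3-dipolar cycloaddition of nitrous oxide to an alkene would be about -5 kcal/mol in place of +0.9 kcal/mol, so over half of the steps counted for it are downhill, not uphill.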